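Which bonds have to be made and broken in `[N-:5]=[N+:9]=[O:7].CCC[C:6]#[C:1]C>>CCC[c:6]1[n:5][n:9][o:7][c:1]1C`, and how does this step stand in its class? As drawn, from left to right, this step is a 1,3-dipolar cycloaddition of nitrous oxide to an alkyne. O7-C1 and N5-C6 have to form, and no bond is lost outright. O7-N9 drops to a single bond, and C1-C6, a triple bond in the alkyne, is a double bond in the product when its ring is drawn with alternating bonds. Nitrous oxide is a chain of three atoms: N5 at one end with a formal negative charge, N9 in the middle with a formal positive charge, and O7 at the other end. The alkyne is a chain of six carbons with its triple bond between C6 and C1; C1 bears a methyl group and C6 a propyl group. The product is an uncharged ring of five atoms, read round as O7, N9, N5, C6, C1, with the methyl group on C1 beside O7 and the propyl group on C6 beside N5. The comparison is of electronic energies in the gas phase; reaction energies are differences between the separate, relaxed molecules of the two sides; one set of geometries, optimised at B3LYP-D3(BJ)/def2-SVP, serves both levels. From B3LYP-D3(BJ)/def2-SVP to B3LYP-D3(BJ)/def2-TZVP this step's reaction energy goes from -45.2 kcal/mol to -39.9 kcal/mol: the reaction energy shifts by +5.3 kcal/mol. For this class (119 counted steps), the shift has a median of +5.8 kcal/mol, eight of ten from +5.3 kcal/mol to +6.3 kcal/mol; among those counted, this step lies at the lower end of that span. With a further step of this class in hand, its reaction energy at B3LYP-D3(BJ)/def2-SVP plus 5.8 kcal/mol stands for the one at B3LYP-D3(BJ)/def2-TZVP; 0.5 kcal/mol is the margin, that span's farthest reach from its median; it is the shift's spread that the margin measures: how near either level comes to the true value is another matter. Applied to this step, the rule turns -45.2 kcal/mol into -39.4 kcal/mol (plus 5.8 kcal/mol); at B3LYP-D3(BJ)/def2-TZVP the calculation gives -39.9 kcal/mol; the two values lie 0.5 kcal/mol apart, inside the margin; without the median shift the two values lie 5.3 kcal/mol apart.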